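`C[C:2]1=[C:8](c2ccccc2F)[CH2:9][N:7]=[N:4][CH2:3]1`

A methyl group sits on C2 and a fluorophenyl group on C8, with the fluorine on the phenyl carbon next to the one bonded to C8; C2 and C8 share the ring's carbon-carbon double bond, and beside them C3 and C9 are methylene carbons, each with two hydrogens and each bonded to one nitrogen of the ring: `C[C:2]1=[C:8](c2ccccc2F)[CH2:9][N:7]=[N:4][CH2:3]1>>C[C:2]([C:8](c1ccccc1F)=[CH2:9])=[CH2:3].[N:7]#[N:4]`. As drawn, from left to right, this step is a retro-Diels-Alder loss of dinitrogen from a 3,6-dihydropyridazine to a diene. The left side is a single neutral molecule, a six-membered ring of C2, C8, C9, N7, N4 and C3 in which N4 and N7 are joined by a double bond. The right side is two neutral molecules: dinitrogen, made of N4 and N7, and an open-chain diene whose two methylene ends are C3 and C9. Two bonds break, C9-N7 and C3-N4, and the ring opens with them. No pair of atoms unconnected on the left is bonded on the right. What is new on the product side is bond order between atoms already joined. C9-C8 rises to a double bond. C2-C3 rises to a double bond. N4-N7 rises to a triple bond. C8-C2 drops to a single bond, the link between the diene's two double bonds. Both reaction energies are differences between the separate, relaxed molecules of the two sides, product side less reactant side; throughout this class one molecule becomes two; a single level serves throughout, B3LYP-D3(BJ)/def2-SVP in the gas phase, for geometries and harmonic frequencies too; 298.15 K, every species an ideal gas at 1 atm. The correction of this step is -14.8 kcal/mol: its reaction energy is -28.2 kcal/mol in electronic energy and -43.0 kcal/mol in free energy. By itself the entropy term is -12.4 kcal/mol: each of the two products has translation and rotation of its own, where the one reactant had a single share; the rest of the correction, -2.4 kcal/mol, is zero-point energy and thermal enthalpy. Leaving the class aside and counting all 8,144 computed steps in which one molecule becomes two, none larger than 24 non-hydrogen atoms, the correction has a median of -15.1 kcal/mol, and four in five lie between -17.1 kcal/mol and -13.3 kcal/mol; for a step whose class is not counted, that gives: electronic reaction energy less 15.1 kcal/mol, margin 2.0 kcal/mol. That margin comes from the steps counted, most of which lose a small molecule, and does not hold for every class: many steps that split a molecule take off about 18 kcal/mol. Counting this class alone, 345 steps give a median correction of -14.8 kcal/mol, four in five between -15.4 kcal/mol and -14.1 kcal/mol; this step lies inside that range. The class's rule gives a further step's reaction energy in free energy as its electronic reaction energy less 14.8 kcal/mol, give or take 0.7 kcal/mol, that range's farthest reach from its median; the two margins come from how far the corrections scatter; the error of the level itself is in neither. Here the rule by the count of molecules yields -43.3 kcal/mol and the calculation -43.0 kcal/mol: a gap of 0.3 kcal/mol, inside that rule's margin of 2.0 kcal/mol. The class's rule on this step: -28.2 kcal/mol less 14.8 kcal/mol gives -43.0 kcal/mol, which is the computed value to the tenth; the nearer estimate is the class's. B3LYP-D3(BJ)/def2-SVP puts this step's electronic reaction energy too high: on the same geometries ωB97M-V/def2-TZVP gives -34.2 kcal/mol.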